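Two bonds have to be made in `[CH:6]#[N+:7][NH-:9].CC[C:1](C1CC1)=[O:2]>>CC[C@:1]1(C2CC2)[NH:9][N:7]=[CH:6][O:2]1`: C6-O2 and N9-C1. C6 is the terminal carbon of the triple bond to N7, and it carries one hydrogen. N9 carries one hydrogen and the formal negative charge, and N7 carries the formal positive charge. C1 is the carbonyl carbon, bearing an ethyl group and a cyclopropyl group. O2-C1 drops to a single bond. C6-N7, drawn triple on the left, is drawn double on the right. No drawn bond breaks outright, and C1, N9, N7, C6 and O2 close a ring of five atoms. The step drawn here, read from left to right, is a 1,3-dipolar cycloaddition of a nitrile imine to a carbonyl group.

One and the same saddle point can be quoted as several numbers, all correct. Which kind of energy is being quoted, and from which starting point is it counted? How high is the saddle point on the plainest count? What follows is electronic energy at ωB97M-V/def2-TZVP on geometries from B3LYP-D3(BJ)/def2-SVP in the gas phase wherever nothing else is named, with each barrier counted from the separated molecules. On that count the two molecules face a 10.7 kcal/mol barrier in electronic energy above the separated molecules at ωB97M-V/def2-TZVP//B3LYP-D3(BJ)/def2-SVP in the gas phase.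

What happens when the bare electronic energy receives its vibrational terms? Zero-point energy is the vibrational energy that a molecule keeps even in its lowest vibrational state. With this term included, the step has a 12.1 kcal/mol barrier in electronic energy with zero-point energy above the separated molecules at ωB97M-V/def2-TZVP//B3LYP-D3(BJ)/def2-SVP in the gas phase. Next in line is the enthalpy, with an 11.4 kcal/mol barrier in enthalpy above the separated molecules at ωB97M-V/def2-TZVP//B3LYP-D3(BJ)/def2-SVP in the gas phase. The harmonic treatment then gives a 23.9 kcal/mol barrier in free energy (harmonic, 1 atm) above the separated molecules at ωB97M-V/def2-TZVP//B3LYP-D3(BJ)/def2-SVP in the gas phase. The treatment of the low modes brings a 24.1 kcal/mol barrier in free energy (low modes after Grimme, 1 atm) above the separated molecules at ωB97M-V/def2-TZVP//B3LYP-D3(BJ)/def2-SVP in the gas phase.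

How does the standard state enter? The change of standard state leaves a 22.0 kcal/mol barrier in free energy (harmonic, 1 M) above the separated molecules at ωB97M-V/def2-TZVP//B3LYP-D3(BJ)/def2-SVP in the gas phase for the harmonic modes. With the low modes treated after Grimme, the same change leaves a 22.3 kcal/mol barrier in free energy (low modes after Grimme, 1 M) above the separated molecules at ωB97M-V/def2-TZVP//B3LYP-D3(BJ)/def2-SVP in the gas phase.

From where is the barrier counted? Every number so far starts from the separated molecules. The two partners can also sit together as a complex, the minimum at the reactant end of the path, and that minimum is a starting point of its own. Counted from there, the step has a 14.6 kcal/mol barrier in electronic energy above the complex of the two partners at ωB97M-V/def2-TZVP//B3LYP-D3(BJ)/def2-SVP in the gas phase. The same zero carries a 13.7 kcal/mol barrier in enthalpy above the complex of the two partners at ωB97M-V/def2-TZVP//B3LYP-D3(BJ)/def2-SVP in the gas phase in enthalpy. The harmonic treatment gives an 18.6 kcal/mol barrier in free energy (harmonic, 1 atm) above the complex of the two partners at ωB97M-V/def2-TZVP//B3LYP-D3(BJ)/def2-SVP in the gas phase. With the low modes after Grimme, the step has a 16.9 kcal/mol barrier in free energy (low modes after Grimme, 1 M) above the complex of the two partners at ωB97M-V/def2-TZVP//B3LYP-D3(BJ)/def2-SVP in the gas phase.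

How far apart do the two zeros lie? Counted from the complex of the two partners the barrier in electronic energy at B3LYP-D3(BJ)/def2-SVP in the gas phase is 5.1 kcal/mol higher than counted from the separated molecules. Keep basis-set superposition in mind: with a double-zeta basis, partners that sit close use each other's basis functions, so the complex and the saddle point both come out a few kcal/mol too low relative to the separated molecules.

Where does the step lead? The path closes with a -39.9 kcal/mol reaction energy in electronic energy between the minima at the two ends of the path at B3LYP-D3(BJ)/def2-SVP in the gas phase. The step has a -47.7 kcal/mol reaction energy in electronic energy between the minima at the two ends of the path at ωB97M-V/def2-TZVP//B3LYP-D3(BJ)/def2-SVP in the gas phase.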